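Which bonds have to be made and broken in `FC(F)(F)C(F)(F)[C@H:6]([C:3]#[CH:9])[O:5][CH:2]=[CH2:7]>>FC(F)(F)C(F)(F)[CH:6]=[C:3]=[CH:9][CH2:7][CH:2]=[O:5]`? C7-C9 is the one bond that forms, and O5-C6 is the one bond that breaks.

The step drawn here, read from left to right, is a propargyl Claisen-type [3,3]-sigmatropic rearrangement to an allene.

What is the reactant? The molecule `[CH:9]#[C:3][C@H:6]([O:5][CH:2]=[CH2:7])C(F)(F)C(F)(F)F` is an ether, and its oxygen O5 links two carbons. On one side stands C2, a vinyl carbon that bears one hydrogen and is double-bonded to the terminal methylene carbon C7. On the other side stands C6, a stereocentre that bears one hydrogen, a pentafluoroethyl group and the alkyne carbon C3. C3 is triple-bonded to C9, the end of the alkyne, which bears one hydrogen.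

Where does the new bond join the molecule? It joins the two outer atoms of the chain C7, C2, O5, C6, C3, C9. In the reactant these two ends are linked only through the four atoms between them. At the saddle point these reacting atoms form a ring of six atoms.

What becomes of the other four bonds of the chain? C2-O5 rises to a double bond, and C6-C3 rises to a double bond. C7-C2 drops to a single bond, and C3-C9 drops to a double bond.

What is new in the product? The molecule `[O:5]=[CH:2][CH2:7][CH:9]=[C:3]=[CH:6]C(F)(F)C(F)(F)F` has an aldehyde group at C2 and an allene running C6, C3, C9. C6 bears one hydrogen and the pentafluoroethyl group. C9 bears one hydrogen and the methylene carbon C7, which links the allene to the aldehyde carbon.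

Electronic energies in the gas phase, barriers from the reactant at its lowest located minimum; both levels on geometries from B3LYP-D3(BJ)/def2-SVP.

Between B3LYP-D3(BJ)/def2-SVP and B3LYP-D3(BJ)/def2-TZVP this step's barrier moves by -0.4 kcal/mol: from 25.6 kcal/mol to 25.2 kcal/mol.

The class's own record, 112 steps computed alike: a median move of -1.1 kcal/mol, eight of ten from -1.8 kcal/mol to +0.3 kcal/mol: this step lies inside that span.

The barrier at B3LYP-D3(BJ)/def2-SVP with the class's median added came within 1.4 kcal/mol of the barrier at B3LYP-D3(BJ)/def2-TZVP in eight of ten or more of these steps: allow for as much on a next step of the class.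

For this step too the sum came within the allowance: 24.5 kcal/mol, 0.7 kcal/mol from its barrier at B3LYP-D3(BJ)/def2-TZVP.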